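`CNC(=O)[CH2:8][CH2:2][S@@:6](C)=[O:9]`

Three bonds are on our board: H8-O9 has to be made, and H8-C8 and C2-S6 have to be broken, in the step `CNC(=O)[CH2:8][CH2:2][S@@:6](C)=[O:9]>>CNC(=O)[CH:8]=[CH2:2].C[S:6][OH:9]`. The step drawn here, read from left to right, is a sulfoxide syn elimination.

Let us read the left side unhurriedly. The reactant `CNC(=O)[CH2:8][CH2:2][S@@:6](C)=[O:9]` is a short chain: the carbonyl carbon of the methylamide group carries C8, C8 carries C2, and C2 carries S6. S6 holds a methyl group and O9, and its configuration is drawn. H8 is one of the hydrogens on C8. Four heavy atoms concern us, then: C8, C2, S6 and O9, joined in that order, with H8 on the C8 end.

On the right side we find two molecules. The molecule `[CH2:2]=[CH:8]C(=O)NC` keeps the amide and holds C8 and C2, and C8-C2 rises to a double bond. The molecule `C[S:6][OH:9]` keeps S6, its methyl group and O9, S6-O9 drops to a single bond, and the former H8 now sits on O9. So H8 moves from C8 to O9, and S6 leaves C2. C8 and C2 are neighbours, and each of them gives up one bonding partner. Every atom on the left reappears on the right, so nothing enters from outside. The carbonyl carbon and the amide nitrogen with its methyl group stand in none of the changes we have named.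

Let us agree on our terms. Unless something else is named, an energy here is an electronic energy at B3LYP-D3(BJ)/def2-SVP in the gas phase, and a barrier is counted from the minimum at the reactant end of the path. Also, bond orders are Wiberg bond orders in the IAO basis.

With that settled, we put one finger on H8, which has C8 and O9 as its two partners, and another on C2-S6: at 24% of the stretch of the path in which the bonds change the electronic energy at B3LYP-D3(BJ)/def2-SVP in the gas phase is 16.0 kcal/mol above the minimum at the reactant end of the path, with H8-O9 at 1.72 Å (bond order 0.11), H8-C8 at 1.13 Å (0.80), C2-S6 at 2.20 Å (0.69). Along the path the bonds change in one stage.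

We keep our eyes on C8, H8 and O9. Where does the transition state lie? The transition state comes at 44% of the stretch of the path in which the bonds change. How high does it stand? The calculation gives a barrier in electronic energy above the minimum at the reactant end of the path at B3LYP-D3(BJ)/def2-SVP in the gas phase that comes to 25.5 kcal/mol. Beside it we write a barrier in electronic energy above the minimum at the reactant end of the path at ωB97M-V/def2-TZVP//B3LYP-D3(BJ)/def2-SVP in the gas phase that comes to 36.7 kcal/mol. How far have the bond changes come at the transition state? Judged by how far the bond changes have come at the transition state, 52% on average (under 40% early, over 60% late), the transition state is central; the per cent of the stretch says where it lies on the way, which is another measure.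

On the other side of the saddle point we look again at H8, O9 and S6: at 75% of the stretch of the path in which the bonds change the electronic energy at B3LYP-D3(BJ)/def2-SVP in the gas phase is 14.6 kcal/mol above the minimum at the reactant end of the path, with H8-O9 at 0.99 Å (bond order 0.77), H8-C8 at 1.87 Å (0.08), C2-S6 at 2.67 Å (0.13).

At 75% of that stretch the path is not yet at its end: the energy there lies 6.8 kcal/mol above the minimum at the product end of the path. For the step as a whole the calculation has a reaction energy in electronic energy between the minima at the two ends of the path at B3LYP-D3(BJ)/def2-SVP in the gas phase that comes to 7.8 kcal/mol. Oxidised sulfur needs a larger basis than def2-SVP. With the geometries unchanged, a better level, ωB97M-V/def2-TZVP, gives this step a reaction energy of +17.2 kcal/mol.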